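What the forecaster has on the board is the drawing: the two structures, the bonds that change, the level, the medium and the questions to answer. What it lacks is every number of the calculation. Let us put up the same drawing and read it with the same eyes: `FC(F)(F)/[CH:1]=[CH:8]\[O:7][CH2:2][C:3]#[CH:5]>>FC(F)(F)[C@H:1]([CH:5]=[C:3]=[CH2:2])[CH:8]=[O:7]`.

The step drawn here, read from left to right, is a propargyl Claisen-type [3,3]-sigmatropic rearrangement to an allene.

Let us walk along the left-hand structure. C1 carries the trifluoromethyl group and is double-bonded to C8. C8 is bonded to O7, O7 to C2, C2 to C3, and C3 is triple-bonded to C5. That makes a chain of six atoms with C1 at one end and C5 at the other. Now the right-hand structure. C1-C5 forms and O7-C2 breaks. C1-C8 drops to a single bond, while C8-O7 rises to a double bond and gives the carbonyl. C2-C3 rises to a double bond, C3-C5 drops to a double bond, and C2, C3 and C5 end up as the allene.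

Now we follow the forecaster's thinking from those structures. It reasoned that the trifluoromethyl group on C1 would withdraw electron density from that end of the vinyl ether, and that this would remove some of the push from the ether oxygen. It expected a second cost, since bending the linear alkyne toward the allene geometry would take distortion. The forecaster concluded that these two costs would put the barrier a little above that of the same step without the trifluoromethyl group. For the geometry, the forecaster reasoned that the oxygen would hold the departing electron pair well, and that O7-C2 would be strongly stretched at the transition state. It thought that an electron-poor C1 would keep the C1-C5 contact long. The forecaster concluded that the transition state would be central.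

Now we open the calculation, and we begin with the height of the pass. Before we read any energy we agree on our terms: energies are given in electronic energy at ωB97M-V/def2-TZVP//B3LYP-D3(BJ)/def2-SVP in the gas phase, unless something else is named, and a barrier is counted from the minimum at the reactant end of the path. For the step on our board we get a barrier in electronic energy above the minimum at the reactant end of the path at ωB97M-V/def2-TZVP//B3LYP-D3(BJ)/def2-SVP in the gas phase that comes to 28.2 kcal/mol. The blind forecast of 31.0 kcal/mol for the barrier in electronic energy above the minimum at the reactant end of the path at ωB97M-V/def2-TZVP//B3LYP-D3(BJ)/def2-SVP in the gas phase was 2.8 kcal/mol too high. The step as a whole carries a reaction energy of -25.0 kcal/mol in electronic energy between the minima at the two ends of the path at ωB97M-V/def2-TZVP//B3LYP-D3(BJ)/def2-SVP in the gas phase.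

Next we go to the saddle point itself. The path runs in one stage. Let us take the bond that goes. The ether starts with O7-C2 at 1.43 Å at the reactant end of the path, and the optimised saddle structure has O7-C2 at 1.74 Å at the transition state. The forecast of 1.98 Å for O7-C2 was 0.24 Å too long. Now the bond that comes. The product carries C1-C5 at 1.52 Å at the product end of the path, and the saddle structure has C1-C5 at 2.14 Å at the transition state. The forecast of 2.28 Å for C1-C5 was 0.14 Å too long, which counts as a hit.

Lengths are one ruler, and we want a second one for the look of this structure. For that ruler, the bond orders are of Wiberg's kind, in the IAO basis and the charges are IAO charges, at B3LYP-D3(BJ)/def2-SVP. The calculation has C1-C5 with a bond order of 0.35 at the transition state and O7-C2 with a bond order of 0.56. Around the rest of the ring we read C8-O7 with a bond order of 1.36, C1-C8 with a bond order of 1.45 and C2-C3 with a bond order of 1.33. The alkyne end stands with C3-C5 with a bond order of 2.42.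

How far has each bond come on its way? C1-C5 has covered 36% of the way to its product bond order, and O7-C2 has covered 39% of the way to its product bond order. On average the two forming and breaking bonds stand at 37% of their change in bond order. The computed structure has a synchronicity of 0.96 at the transition state. At the transition state, O7-C2 and C1-C5 are about equally far along. The blind forecast that the transition state would be central does not hold: this is an early transition state.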